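Bonds to track in `CCc1cccc[c:5]1[N+:6]#[C-:2]>>CCc1cccc[c:5]1[C:2]#[N:6]`: C5-C2 forms and C5-N6 breaks. The step drawn here, read from left to right, is a rearrangement of an isocyanide to a nitrile.

Reading the drawing, for later me. C5 is a carbon of the benzene ring, and its neighbour in the ring carries the ethyl group. The ethyl group takes part in neither bond change. On the left, C5 is bonded to N6, N6 has a formal plus charge, and the terminal carbon C2 has a formal minus charge. On the right, C5 is bonded to C2, N6 is the terminal atom, and neither atom has a formal charge. C2 and N6 stay triply bonded to each other in both drawings, so the two-atom unit swaps which of its ends is attached to C5.

Open questions, then. How long are C5-C2 and C5-N6 at the saddle point? How far has each bond come in its change? Do the charges on the three reacting atoms show any shift on the way there? Where between reactant and product does the transition state lie, how high is it, and where does the step end?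

Geometry comes first. The optimised transition state has 1.64 Å for C5-C2 and 1.81 Å for C5-N6 at the transition state. For scale, the ends of the path give a C5-N6 distance of 1.38 Å at the reactant end of the path and a C5-C2 distance of 1.44 Å at the product end of the path.

Now the electronic side of the same structure. The charges are IAO charges and the bond orders are of Wiberg's kind, in the IAO basis, at B3LYP-D3(BJ)/def2-SVP. The saddle point has C5-C2 with a bond order of 0.70 at the transition state and C5-N6 with a bond order of 0.43. Set against the two ends of the path, C5-C2 stands at 63% of its change in bond order, and C5-N6 stands at 61% of its change in bond order. Averaging the pair, the two forming and breaking bonds have made 62% of their change in bond order on average. On the position question, this is a late transition state. The path has a single stage.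

Next, the charges, atom by atom. In the calculation N6 carries -0.10 e on N6 at the reactant end of the path and then -0.17 e on N6 at the transition state. C2 carries -0.08 e on C2 at the reactant end of the path and then -0.07 e on C2 at the transition state. The ring carbon C5 carries 0.07 e on C5 at the reactant end of the path and then 0.08 e on C5 at the transition state.

That leaves the energies. For these notes, what follows is electronic energy at PBE0-D3(BJ)/def2-SVP on geometries from B3LYP-D3(BJ)/def2-SVP in the gas phase wherever nothing else is named, with each barrier counted from the reactant at its lowest located minimum. How high is the saddle point? The climb comes out in the calculation as a barrier of 41.0 kcal/mol in electronic energy above the reactant at its lowest located minimum at PBE0-D3(BJ)/def2-SVP//B3LYP-D3(BJ)/def2-SVP in the gas phase. And where does the step end? The computed answer is a reaction energy in electronic energy between the separate, relaxed molecules of the two sides at PBE0-D3(BJ)/def2-SVP//B3LYP-D3(BJ)/def2-SVP in the gas phase that comes to -19.7 kcal/mol.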